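Let us start at the board with what is drawn. On the left stands `C[Si](C)(C)[N:6]=[N+:1]=[N-:4]`: N6 carries a trimethylsilyl group, N1 sits in the middle of the azide, and N4 is its bare end. On the right stands `[CH:5]#[C:7]COC(=O)OC`, an alkyne with a hydrogen on C5 and a methylene on C7, and on that methylene hangs the methoxycarbonyloxy group. Drawn with labels, the reaction is `C[Si](C)(C)[N:6]=[N+:1]=[N-:4].COC(=O)OC[C:7]#[CH:5]>>COC(=O)OC[c:7]1[n:4][n:1][n:6]([Si](C)(C)C)[cH:5]1`. Reading it across, N6-C5 forms and N4-C7 forms, and the reacting atoms make a ring of five atoms at the transition state. The silyl group stays on N6 in the product, and the side chain stays on C7.

The azide is the same throughout, and C5 keeps its hydrogen in every member. What changes is the group on that methylene. The other alkynes are `[CH:5]#[C:7]Cc1ccoc1`, `[CH:5]#[C:7]COCC`, `[CH:5]#[C:7]COC(F)(F)F` and `[CH:5]#[C:7]CCOC`, which are the 3-furyl, ethoxy, trifluoromethoxy and methoxymethyl members. We can sort all five by the atom that the methylene holds. In the methoxycarbonyloxy, ethoxy and trifluoromethoxy members that atom is an oxygen, two bonds from C7. In the other two it is a carbon: the methoxymethyl member has a second methylene before its oxygen, and the 3-furyl member carries a furan ring on the methylene.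

What should all this do to the climb? The forecaster reasoned that a group lowering the empty orbital of the alkyne would lower the barrier. It expected an oxygen on the methylene to do this by inductive pull, and it thought the pull would grow as that oxygen was made poorer in electrons. The trifluoromethoxy member should then have the lowest barrier, with the methoxycarbonyloxy member next and the ethoxy member third. The forecaster thought that an oxygen one carbon further away would pull on the alkyne very weakly, and that the methoxymethyl member would come fourth. The forecaster judged that the 3-furyl member would have the highest barrier, because its flat ring should deepen the complex from which the barrier is counted.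

For the energies we need a convention: the level is ωB97M-V/def2-TZVP//B3LYP-D3(BJ)/def2-SVP in the gas phase, the energies are given in electronic energy and a barrier is counted from the complex of the two partners, unless something else is named. Then the climb itself. The blind forecast that the barriers would rise in the order the trifluoromethoxy member, the methoxycarbonyloxy member, the ethoxy member, the methoxymethyl member and the 3-furyl member does not hold: in rising order of the barrier in electronic energy above the complex of the two partners at ωB97M-V/def2-TZVP//B3LYP-D3(BJ)/def2-SVP in the gas phase: the trifluoromethoxy member, 22.9 kcal/mol; the ethoxy member, 24.7 kcal/mol; the methoxycarbonyloxy member, 26.3 kcal/mol, and the methoxymethyl member, 26.6 kcal/mol, about the same; the 3-furyl member, 28.2 kcal/mol. What separates the five members is a range of 5.3 kcal/mol between the lowest and the highest value of the barrier in electronic energy above the complex of the two partners at ωB97M-V/def2-TZVP//B3LYP-D3(BJ)/def2-SVP in the gas phase in the series.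

Next we go to the saddle point, and one more convention comes along: charges are IAO charges and bond orders are Wiberg bond orders in the IAO basis, at B3LYP-D3(BJ)/def2-SVP. The transition state is early in all five members. We begin with the two new bonds in the members with an oxygen on the methylene. For the trifluoromethoxy group, N4-C7 at the transition state of the trifluoromethoxy member, 2.20 Å, is longer than N6-C5, 2.12 Å. Beside it we write the carbonate: N6-C5 at the transition state of the methoxycarbonyloxy member, 2.12 Å, is shorter than N4-C7, 2.19 Å. The ethoxy member has N6-C5 at 2.14 Å and N4-C7 at 2.17 Å at the transition state of the ethoxy member. In the two members with a carbon on the methylene, N6-C5 at the transition state of the methoxymethyl member, 2.14 Å, and N4-C7, 2.17 Å, are about the same, and N6-C5 at the transition state of the 3-furyl member, 2.16 Å, and N4-C7, 2.17 Å, are about the same. How far has each bond come? At the transition state of the trifluoromethoxy member, N6-C5 and N4-C7 are about equally far along, and N6-C5 and N4-C7 are about equally far along at the transition state of the 3-furyl member.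

C5 is the carbon that keeps its hydrogen, and we can set its charge side by side across the members. The optimised structures have a charge of -0.17 e on C5 at the transition state of the trifluoromethoxy member, a charge of -0.18 e on C5 at the transition state of the methoxycarbonyloxy member and a charge of -0.20 e on C5 at the transition state of the ethoxy member. Beside these we write a charge of -0.21 e on C5 at the transition state of the methoxymethyl member and a charge of -0.21 e on C5 at the transition state of the 3-furyl member.

Now we look at the two ends of the path. In rising order of the reaction energy in electronic energy between the minima at the two ends of the path at ωB97M-V/def2-TZVP//B3LYP-D3(BJ)/def2-SVP in the gas phase: the trifluoromethoxy member, -66.4 kcal/mol; the ethoxy member, -64.9 kcal/mol; the methoxymethyl member, -62.9 kcal/mol, and the methoxycarbonyloxy member, -62.8 kcal/mol, and the 3-furyl member, -62.6 kcal/mol, about the same. Does the reaction energy go along with the barrier here? Among the five members, in every pair that differs in both, the lower barrier in electronic energy above the complex of the two partners at ωB97M-V/def2-TZVP//B3LYP-D3(BJ)/def2-SVP in the gas phase goes with the lower reaction energy between the minima at the two ends of the path; in two further pairs the barrier differs though the reaction energy does not.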